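Groups on and next to the reacting atoms, straight from the drawing: `C[C:9](/[CH:4]=[C:7](/c1ccc(Cl)cc1)[CH:3]=[CH2:8])=[C:1]=O>>C[C:9]1=[CH:4][C:7](c2ccc(Cl)cc2)=[CH:3][CH2:8][C:1]1=O`. The step drawn here, read from left to right, is a six-electron ring closure of a dienylketene to a cyclohexa-2,4-dienone. On the left, C1 is the ketene carbon: it carries no hydrogen and has one double bond to oxygen and another to C9. C9 bears a methyl group, which puts that methyl one atom away from C1. C9 is joined by a single bond to C4, a carbon with one hydrogen and no other group, and C4 has a double bond to C7. C7 bears the para-chlorophenyl group and has a single bond to C3. C3 has one hydrogen and stands between C7 and C8, and C8 is the unsubstituted methylene end of the chain, with a double bond to C3. The new bond is C1-C8, and it joins the ketene carbon to that methylene end. The molecule on the right is a six-membered ring closed by this bond. C1-C9 drops to a single bond, and C1 is a ketone carbon in the ring, with C8 and C9 as its two carbon neighbours. C3-C8 drops to a single bond, as does C4-C7. C9-C4 rises to a double bond, and C7-C3 rises to a double bond. In the ring, C8 is a methylene group between C1 and C3. The structures are the gas-phase ones throughout, and a solvent model is laid on them in single-point calculations; all barriers rest on electronic energies from B3LYP-D3(BJ)/def2-SVP; the zero of every barrier is the minimum at the reactant end of the path. The barrier of this step is 6.4 kcal/mol in the gas phase, 5.9 kcal/mol in a conductor-like polarizable continuum model of acetonitrile; that makes a shift of -0.5 kcal/mol. Among the steps counted for the class, 67 in all, the shift of the barrier has -0.4 kcal/mol as its median and -0.5 kcal/mol to -0.1 kcal/mol as the span of eight in ten; this step, itself counted, lies at the lower edge of that span. As for a further step of this class, the barrier in the conductor-like model of acetonitrile is estimated as the one in the gas phase less 0.4 kcal/mol; the margin on that is 0.3 kcal/mol (so far does the span reach from its median); such a margin leaves the continuum model's own error aside; at 0.3 kcal/mol the margin is over half of the median's 0.4 kcal/mol: the rule says which way the barrier shifts rather than how far. On the present step 6.4 kcal/mol less 0.4 kcal/mol comes out at 6.0 kcal/mol; the calculation in the conductor-like model of acetonitrile gives 5.9 kcal/mol, so that 0.1 kcal/mol lies between the two, inside the margin; had nothing been taken off, 0.5 kcal/mol would lie between the two.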